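This case begins with what a forecaster could see: the drawn step `COc1ccccc1CCc1nc(C)c(O)c([C@@](OC)([O-:5])[NH+:6]2CCCC2)c1C(=O)O.c1cc[nH:4][c:3](=[O:8])c1>>COc1ccccc1CCc1nc(C)c(O)c([C@@](OC)([OH:5])[N:6]2CCCC2)c1C(=O)O.c1cc[n:4][c:3]([OH:8])c1`, its changing bonds, and the named level and medium. Every number of the calculation lay outside its view. The substrate carries on one carbon a methoxy group, the negatively charged O5 and the positively charged N6, which belongs to a five-membered ring and bears H6. The pyridone bears H4 on N4 and O8 on C3. Across the step O5-H4 and H6-O8 form, N6-H6 and N4-H4 break, and O8-C3 turns into a single bond.

The drawing shows a proton relay via 2-pyridone which converts a zwitterionic tetrahedral adduct into the neutral form.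

The forecaster reasoned that nothing would screen the charges on O5 and N6 in the gas phase. Neutralising them should release a great deal of energy, even after the cost of the tautomer change in the pyridone. A step that strongly downhill should have a low barrier. The forecaster thought the neighbouring hydroxyl and acid groups might temper the basicity of O5, and that this would keep some barrier in place. It also expected the zero-point loss in the stretching modes at the saddle point to trim the barrier further.

For the geometry, the forecaster reasoned that the alkoxide was the strongest base present. It expected H4 to have moved well over toward O5 at the saddle point, with N4-H4 clearly stretched. The pyridone should then take on pyridonate character, and that should make O8 basic enough to pull H6 from N6. The forecaster judged the ammonium proton fairly acidic because its nitrogen sat on a carbon bearing oxygens. It expected H6 to remain nearer N6 than O8, with a forming H6-O8 contact that was clearly short for a weak contact of that kind.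

The source of the energies and structures is OrbMol v2, which is a neural network potential. Numbers mean gas-phase free energy (298 K, 1 atm, low modes after Grimme), measured from the starting minimum; at the reactant end the molecules form one complex. The two sides of the step differ by a -0.8 kcal/mol reaction energy, from the first minimum to the last, with the products together as one complex. At this level, and measured between these complexes, the step is less downhill than the forecaster expected. The calculation places the saddle point at a barrier of 1.4 kcal/mol. The blind forecast of 3.5 kcal/mol for the barrier proved 2.1 kcal/mol too high. Only one starting arrangement and conformer of the partners was followed.

The geometry comes next, with H4 as the first proton to examine. The structures show N4-H4 measuring 1.05 Å at the reactant end of the path and N4-H4 measuring 1.34 Å at the saddle point. The guess of 1.30 Å for N4-H4 turned out 0.04 Å too short. On the oxygen side, the optimised structures have O5-H4 measuring 1.16 Å in the transition state and O5-H4 measuring 0.99 Å in the path's last minimum. Wiberg bond orders stem from GFN2-xTB. Around H4 the saddle point carries a bond order of 0.37 for N4-H4 at the saddle and a bond order of 0.50 for O5-H4.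

The second proton is H6, and its bond to N6 appears as N6-H6 measuring 1.04 Å at the path's start and N6-H6 measuring 1.09 Å in the transition structure. N6-H6 in the transition state, 1.09 Å, is shorter than N4-H4, 1.34 Å. The bond orders on this side of the ring are a bond order of 0.71 for N6-H6 in the transition state and a bond order of 0.18 for H6-O8, and the pyridone carbon carries a bond order of 1.39 for O8-C3. The new contact to O8 appears in the computed structures as H6-O8 measuring 1.00 Å at the path's product end and H6-O8 measuring 1.51 Å at the saddle. The forecast of 1.40 Å for H6-O8 came out 0.11 Å too short. The potential was trained to match ωB97M-V in def2-TZVPD. The energy of the saddle point was lowered by three tenths of a kcal/mol, a correction fitted to DFT on related steps.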